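Take the drawing and read off which groups sit on the reacting atoms: `O=Cc1cc[c:2]([O:7]/[CH:4]=[N:6]/c2ccccc2)cc1>>O=Cc1cc[c:2]([N:6](c2ccccc2)[CH:4]=[O:7])cc1`. As drawn, from left to right, this step is a Chapman rearrangement. What do you find on the left? C2 is a carbon of a six-membered benzene ring, it carries no hydrogen, and an aldehyde group stands on the ring carbon para to it. O7 links C2 to C4, and C4 carries one hydrogen and a double bond to N6. And N6? Its other partner is an unsubstituted phenyl ring. You can read the reacting atoms as an open chain, C2, O7, C4, N6, with an aromatic ring at each end. What changes between left and right? C2-N6 forms, joining the two ends of that chain, and C2-O7 breaks. O7-C4 rises to a double bond, and C4-N6 drops to a single bond. Where does that leave O7? On the right, C4 is its sole partner, whereas on the left it is bonded to two carbons. What stands on N6 on the right? Three carbons: C2, C4 and a carbon of the phenyl ring. C4, with its hydrogen and O7, is a formyl group on that nitrogen, and you are looking at an amide with two aromatic rings on N6. The geometries are those optimised in the gas phase, and a solvent model enters by single-point energies on them; barriers are told in electronic energy, at B3LYP-D3(BJ)/def2-SVP; every barrier is taken from the reactant at its lowest located minimum. For this step the calculation gives a barrier of 41.6 kcal/mol in the gas phase and of 37.7 kcal/mol in a conductor-like polarizable continuum model of acetonitrile: a change of -3.9 kcal/mol. With 151 steps of this class counted, this change of medium moves the barrier by -2.1 kcal/mol in the median; -3.5 kcal/mol to -1.1 kcal/mol covers eight of ten steps; this step belongs to those counted and lies below that span. Turning to a further step of this class, the barrier in the gas phase less 2.1 kcal/mol serves as the estimate of the one in the conductor-like model of acetonitrile; that estimate has a margin of 1.4 kcal/mol, the span's greatest distance from the median; the margin tells how well the one medium's barrier can stand in for the other's, nothing on the continuum model's accuracy; more than half of the median shift is margin here (1.4 kcal/mol of 2.1 kcal/mol): the direction carries to a further step, the size much less so. This step's barrier by the rule is 41.6 kcal/mol less 2.1 kcal/mol, which is 39.5 kcal/mol; the barrier computed in the conductor-like model of acetonitrile is 37.7 kcal/mol; the gap, 1.8 kcal/mol, lies outside the margin; without the 2.1 kcal/mol of the rule the gap is 3.9 kcal/mol.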